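Look first at what is drawn: `C1([C@@H]([C@@H](N(C)N=1)c1ccc(Cl)cc1)CC[N:9](CC)CC)c1ccccc1.C=C[CH2:3][Br:5]>>c1cc(Cl)ccc1[C@@H]1N(C)N=C(c2ccccc2)[C@@H]1CC[N+:9](CC)([CH2:3]C=C)CC.[Br-:5]`. N9 carries two ethyl groups and a two-carbon chain. That chain ends on a five-membered ring bearing a phenyl group and a chlorophenyl group, and those ring groups lie remote from the reacting atoms. C3 carries Br5 on one side and a carbon-carbon double bond on the other.

What happens here is a substitution of halide by a tertiary amine.

N9-C3 forms and C3-Br5 breaks. In the product N9 bears a formal positive charge and Br5 stands apart as bromide.

A sceptic asks what has to be known before anyone quotes a barrier for this step. Which kind of energy is meant? Counted from which zero? Does one saddle point give one number, or several?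

A number needs its convention: gas-phase electronic energy is meant, counted from the isolated molecules, except where stated. Both geometries and energies were obtained with OrbMol v2 (a neural network potential).

So what does the plainest choice give? The calculation assigns this step a barrier that comes to 15.2 kcal/mol in electronic energy above the separated molecules. The path was followed from one starting conformer.

What happens to that number when the kind of energy is changed? Free energy (298 K and 1 atm, low modes after Grimme) in place of electronic energy lifts the barrier counted from the separate molecules by 16.1 kcal/mol. The treatment of low modes named there places each vibration's entropy between that of a harmonic oscillator and that of a free rotor, the softer vibrations standing nearer the rotor, while zero-point energy and enthalpy stay harmonic. The same saddle point now stands at a barrier that comes to 31.3 kcal/mol in free energy above the separate molecules.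

Next, the zero. What if the two partners are taken as joined in one minimum? The computed step then has a barrier that comes to 24.0 kcal/mol in electronic energy above the complex of the two partners. How far apart do the two zeros lie? From the complex of the two partners the electronic barrier is 8.8 kcal/mol higher than from the separate molecules.

And the free energy on this second zero? Here the saddle point stands at a barrier that comes to 26.6 kcal/mol in free energy above the complex of both partners. The potential aims to copy ωB97M-V with def2-TZVPD.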